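Before any energy, what does the drawing itself settle? In `c1ccc([C:7]#[N+:4][S-:3])cc1` a phenyl ring sits on C7, N4 stands between C7 and S3, and S3 is a bare terminal atom with a formal negative charge. In `C1CC([CH:2]=[CH2:1])C1` the double bond joins C1, an unsubstituted methylene end, to C2, which bears the cyclobutyl ring. So one end of the first molecule carries a ring and the other carries nothing, and one alkene carbon carries a ring and the other carries two hydrogens.

What has to be known next is which atoms meet. Two bonds form on each path, one at C7 and one at S3. The fork lies in the alkene end that each of them takes. On the path called substituted carbon at sulfur, `c1ccc([C:7]#[N+:4][S-:3])cc1.C1CC([CH:2]=[CH2:1])C1>>c1ccc([C:7]2=[N:4][S:3][C@@H:2](C3CCC3)[CH2:1]2)cc1`, C7-C1 forms and S3-C2 forms. On the path called substituted carbon at carbon, `c1ccc([C:7]#[N+:4][S-:3])cc1.C1CC([CH:2]=[CH2:1])C1>>c1ccc([C:7]2=[N:4][S:3][CH2:1][C@@H:2]2C2CCC2)cc1`, C7-C2 forms and S3-C1 forms. C1-C2 drops to a single bond and C7-N4 drops from a triple to a double bond in each product. The products are `c1ccc(C2=NS[C@@H](C3CCC3)C2)cc1` and `c1ccc(C2=NSC[C@@H]2C2CCC2)cc1`, and each is a five-membered ring.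

What could one say from the structures alone? The forecaster reasoned that C1 would be the more nucleophilic and more accessible end of the alkene. It thought that C7 would be the more electrophilic end of the other partner, with sulfur as the nucleophilic end. The forecaster inferred that the best charge match would pair C7 with C1 and sulfur with C2. It judged that the cyclobutyl group would have room beside sulfur and would sit badly beside the phenyl ring on C7. The forecaster expected that the path with the substituted carbon at sulfur would have the lower barrier. It also expected a moderate gap between the two barriers and guessed a figure for it.

What follows is electronic energy at ωB97M-V/def2-TZVP on geometries from B3LYP-D3(BJ)/def2-SVP in the gas phase, with each barrier counted from the separated molecules, wherever nothing else is named. On the order of the two barriers, the blind forecast that the substituted carbon at sulfur path would have the lower barrier holds: the barrier in electronic energy above the separated molecules at ωB97M-V/def2-TZVP//B3LYP-D3(BJ)/def2-SVP in the gas phase on the substituted carbon at carbon path, 9.2 kcal/mol, is higher than that on the substituted carbon at sulfur path, 8.1 kcal/mol. The blind forecast of 3.0 kcal/mol for the gap by which the substituted carbon at sulfur path would lie below the other, both barriers taken in electronic energy above the separated molecules at ωB97M-V/def2-TZVP//B3LYP-D3(BJ)/def2-SVP in the gas phase, came out 1.9 kcal/mol too large, which counts as a hit.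

Two heights do not describe two saddle points, and those still have to be inspected. How far apart are the atoms of the new bonds there? For the terms in use from here on, by bond order is meant the Wiberg bond order in the IAO basis, by charge the IAO charge, at B3LYP-D3(BJ)/def2-SVP. The optimised structure shows 2.26 Å for C7-C1 and 2.82 Å for S3-C2 at the transition state of the substituted carbon at sulfur path. Its rival has 2.27 Å for C7-C2 and 2.70 Å for S3-C1 at the transition state of the substituted carbon at carbon path. Where do these saddle points stand between reactants and products? The transition state is early in both paths.

With both structures in view, what can be said of the two paths as computed? The substituted carbon at sulfur path is favoured over the substituted carbon at carbon path, of the paths computed. In figures, the barrier in electronic energy above the separated molecules at ωB97M-V/def2-TZVP//B3LYP-D3(BJ)/def2-SVP in the gas phase of the substituted carbon at carbon path lies 1.1 kcal/mol above that of the substituted carbon at sulfur path.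

What sets the two saddle points apart? Start at the carbon with the phenyl ring, where the charge on C7 at the transition state of the substituted carbon at sulfur path, 0.11 e, and that at the transition state of the substituted carbon at carbon path, 0.10 e, are about the same. At the terminal atom, the charge on S3 at the transition state of the substituted carbon at sulfur path, 0.01 e, is more negative than that at the transition state of the substituted carbon at carbon path, 0.04 e. And the alkene carbons? One saddle point carries -0.32 e on C1 at the transition state of the substituted carbon at sulfur path and -0.11 e on C2. The other carries -0.16 e on C2 at the transition state of the substituted carbon at carbon path and -0.28 e on C1.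

What of the far end of each path, the relaxed products? The reaction energy in electronic energy between the separate, relaxed molecules of the two sides at ωB97M-V/def2-TZVP//B3LYP-D3(BJ)/def2-SVP in the gas phase on the substituted carbon at carbon path, -51.5 kcal/mol, is higher than that on the substituted carbon at sulfur path, -53.9 kcal/mol.

One check remains for a sceptic: does the order of the barriers hang on the method used for the energies? The barrier in electronic energy above the separated molecules at B3LYP-D3(BJ)/def2-SVP in the gas phase on the substituted carbon at sulfur path, 3.3 kcal/mol, is lower than that on the substituted carbon at carbon path, 4.7 kcal/mol.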